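The opening thought on seeing the structures concerns what has left the ester: `CC(=O)c1ccc([C@@H:8]([CH3:3])[O:7][CH:4]=[O:1])cc1>>CC(=O)c1ccc([CH:8]=[CH2:3])cc1.[O:7]=[CH:4][OH:1]`. The step drawn here, read from left to right, is an ester pyrolysis (syn elimination of an acid from a carboxylic or carbonic ester).

On the left, C8 carries the benzene ring, the methyl carbon C3 and the oxygen O7. O7 is joined to C4, which bears the doubly bonded O1 and its own hydrogen. The ring holds an acetyl group para to C8. On the right stand two molecules: `[CH2:3]=[CH:8]c1ccc(C(C)=O)cc1`, in which C8 and C3 form the vinyl group on the ring, and `[O:7]=[CH:4][OH:1]`, which carries the former H3 on O1. Between the two sides the H3-O1 bond forms, while H3-C3 and C8-O7 break. C3-C8 rises to a double bond, O7-C4 rises to a double bond, and C4-O1 drops to a single bond.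

How would these changes be arranged? The forecaster pictured O1 reaching back to take H3 from C3 through a cyclic arrangement of six atoms.

How high should the barrier be? The forecaster reasoned that the benzene ring should spread out the positive character developing at the benzylic C8 as C8-O7 stretches. The forecaster thought that the para acetyl group should partly counteract this help. The forecaster argued that the height should come from a carbon-oxygen bond and a carbon-hydrogen bond having to weaken together. The forecaster judged the barrier from these considerations.

How far should the two breaking bonds stretch at the transition state? The forecaster expected a quite extended C8-O7 from a benzylic preference for early stretching of that bond. It expected only moderate stretching of H3-C3 and pictured the hydrogen still closer to carbon than to oxygen. The forecaster concluded that the transition state should be balanced between reactant and product character and neither clearly early nor late.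

How high is the climb from this ester? For the energies that come next, barriers are counted from the reactant at its lowest located minimum; unless something else is named they are given in electronic energy, in the gas phase, at B3LYP-D3(BJ)/def2-TZVP//B3LYP-D3(BJ)/def2-SVP. The calculation gives a barrier of 42.5 kcal/mol in electronic energy above the reactant at its lowest located minimum at B3LYP-D3(BJ)/def2-TZVP//B3LYP-D3(BJ)/def2-SVP in the gas phase. The blind forecast of 40.0 kcal/mol for the barrier in electronic energy above the reactant at its lowest located minimum at B3LYP-D3(BJ)/def2-TZVP//B3LYP-D3(BJ)/def2-SVP in the gas phase lies 2.5 kcal/mol under the calculated value.

What separates the two ends of the step? Between the two sides stands a reaction energy in electronic energy between the separate, relaxed molecules of the two sides at B3LYP-D3(BJ)/def2-TZVP//B3LYP-D3(BJ)/def2-SVP in the gas phase that comes to 14.3 kcal/mol.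

How is the path built between those two ends? The path runs in one stage.

Now the carbon-oxygen bond that breaks. In the optimised structures the path opens with C8-O7 measuring 1.46 Å at the reactant end of the path, and the saddle point has C8-O7 measuring 2.17 Å at the transition state. The forecast of 2.10 Å for C8-O7 is 0.07 Å shorter than the calculated value and counts as a hit.

The carbon-hydrogen bond comes next. The transfer of H3 starts from H3-C3 measuring 1.10 Å at the reactant end of the path and arrives at H3-C3 measuring 1.26 Å at the transition state. The forecast of 1.35 Å for H3-C3 is 0.09 Å longer than the calculated value and counts as a hit.

Where does the hydrogen stand with respect to its new partner? The saddle point has H3-O1 measuring 1.40 Å, and the path closes on H3-O1 measuring 0.98 Å at the product end of the path. The optimised structure has an angle H3-C3-C8-O7 of -9° at the transition state.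

How far has each bond come? Here the charges are IAO charges and the bond orders are of Wiberg's kind, in the IAO basis, at B3LYP-D3(BJ)/def2-SVP. Read this way, the saddle point has an H3-C3 bond order of 0.54 at the transition state, a C8-O7 bond order of 0.26 and an H3-O1 bond order of 0.30. The bond order of C8-O7 at the transition state, 0.26, is smaller than that of H3-C3, 0.54. The bonds among the heavy atoms of the ring carry a C3-C8 bond order of 1.31 at the transition state, an O7-C4 bond order of 1.50 and a C4-O1 bond order of 1.46.

Beside these orders stand the charges on two atoms. O7 goes with a charge of -0.34 e on O7 at the reactant end of the path and then a charge of -0.50 e on O7 at the transition state. H3 carries a charge of 0.15 e on H3 at the reactant end of the path and then a charge of 0.26 e on H3 at the transition state.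

What share of its change has each bond made? Measured against the whole path, C8-O7 has covered 71% of the way to its product bond order. Likewise, H3-C3 has covered 45% of the way to its product bond order, and H3-O1 has covered 38% of the way to its product bond order. C8-O7 is further along than H3-C3 at the transition state, and C8-O7 is further along than H3-O1 at the transition state. On average the three forming and breaking bonds stand at 51% of their change in bond order at the transition state, and the calculation adds a synchronicity of 0.81 at the transition state.

What kind of transition state is this, then? The blind forecast that the transition state would be central holds: this is a central transition state. This step's barrier is better taken from ωB97M-V/def2-TZVP, which on the same geometries gives 50.2 kcal/mol.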